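`O=[C:4]1[O:5][C@@H:11]2[CH:2]=[CH:1][C@@:8]1(C(F)(F)F)[C:7](C(F)(F)F)=[CH:10]2`

The bonds C8-C4 and C11-O5 are the ones at stake in `O=[C:4]1[O:5][C@@H:11]2[CH:2]=[CH:1][C@@:8]1(C(F)(F)F)[C:7](C(F)(F)F)=[CH:10]2>>O=[C:4]=[O:5].FC(F)(F)[c:8]1[cH:1][cH:2][cH:11][cH:10][c:7]1C(F)(F)F`. As drawn, from left to right, this step is a retro-Diels-Alder loss of carbon dioxide from the bicyclic adduct of a 2-pyrone and an alkyne. Both of these bonds break, and no two atoms that were apart in the reactant become bonded. The reactant is a bicyclic lactone with C8 and C11 as its bridgehead carbons. Three two-atom bridges join these bridgeheads: C4 and O5, the carbonyl carbon and the ring oxygen of the lactone; C1 and C2, linked by a double bond; and C7 and C10, linked by a second double bond. C8 bears a trifluoromethyl group and C7 bears another, while C11, C1, C2 and C10 each carry one hydrogen. The lactone bridge leaves as carbon dioxide, in which O5-C4 rises to a double bond. The carbons C8, C1, C2, C11, C10 and C7 remain as the other product, now a benzene ring: C8-C1, C8-C7, C2-C11 and C11-C10 gain double-bond character, and the drawn double bonds C1-C2 and C7-C10 become bonds of that ring, with the two trifluoromethyl groups on the neighbouring ring atoms C8 and C7. On geometries from B3LYP-D3(BJ)/def2-SVP throughout: electronic energies in the gas phase, with barriers from the reactant at its lowest located minimum. Between B3LYP/def2-SVP and B3LYP-D3(BJ)/def2-SVP this step's barrier moves by -0.2 kcal/mol: from 15.2 kcal/mol to 15.0 kcal/mol. Its class, 357 steps computed alike, has a median of -0.4 kcal/mol for that change, with eight of ten from -0.7 kcal/mol to -0.1 kcal/mol: this step lies inside that span. What carries over to a next step computed alike is the barrier at B3LYP/def2-SVP plus the class's median, with an allowance of 0.3 kcal/mol, as an estimate of the barrier at B3LYP-D3(BJ)/def2-SVP: of the steps counted, eight of ten or more bear that out. This step's own barriers, 15.2 kcal/mol at B3LYP/def2-SVP and 15.0 kcal/mol at B3LYP-D3(BJ)/def2-SVP, differ by 0.2 kcal/mol; with the median added the sum reads 14.8 kcal/mol and misses by 0.2 kcal/mol: within the allowance. This step is itself among the 357 steps counted.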